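Reacting atoms first, as drawn in `COC(=O)[N:2]=[N+:5]=[N-:1].FC[C:7]#[CH:4]>>COC(=O)[n:2]1[n:5][n:1][cH:4][c:7]1CF`. On the azide, N2 carries the methoxycarbonyl ester group, N5 is the central nitrogen with no substituent, and N1 is the bare terminal nitrogen. On the alkyne, C7 bears the fluoromethyl group and C4 bears only hydrogen. N2-C7 and N1-C4 form, so the ester and fluoromethyl groups land on adjacent ring atoms. The product ring has five atoms. As drawn, from left to right, this step is a 1,3-dipolar cycloaddition of an azide to an alkyne.

From these structures the forecaster expected the ester group on N2 to withdraw density from the azide and lower its unoccupied orbital. It reasoned that the fluoromethyl group on C7 would pull some density from the triple bond too. The orbital gap should shrink, so the barrier should sit somewhat below that of an unactivated azide-alkyne pair. The forecaster expected the adjacent groups to cost something at the transition state. On the energy of the whole step, the forecaster reasoned that two pi bonds would be traded for two sigma bonds and a new ring. It expected a strongly negative reaction energy. The adjacent groups and the acyl group on the ring nitrogen should trim that somewhat.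

Now, how high is the barrier? Here the level is ωB97M-V/def2-TZVP//B3LYP-D3(BJ)/def2-SVP in the gas phase, energies are told in electronic energy and a barrier is measured from the separated molecules, save where something else is named. The calculation gives an 18.8 kcal/mol barrier in electronic energy above the separated molecules at ωB97M-V/def2-TZVP//B3LYP-D3(BJ)/def2-SVP in the gas phase. The blind forecast of 23.5 kcal/mol for the barrier in electronic energy above the separated molecules at ωB97M-V/def2-TZVP//B3LYP-D3(BJ)/def2-SVP in the gas phase lies 4.7 kcal/mol over the calculated value.

The separated molecules are one zero, and the complex at the reactant end of the path is another. Starting from that minimum, the same saddle point carries a 22.7 kcal/mol barrier in electronic energy above the complex of the two partners at ωB97M-V/def2-TZVP//B3LYP-D3(BJ)/def2-SVP in the gas phase. Next, the same two zeros at the level of the geometries. Counted from the complex of the two partners the barrier in electronic energy at B3LYP-D3(BJ)/def2-SVP in the gas phase is 6.1 kcal/mol higher than counted from the separated molecules. Keep basis-set superposition in mind: with a double-zeta basis, partners that sit close use each other's basis functions, so the complex and the saddle point both come out a few kcal/mol too low relative to the separated molecules.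

On to the level of theory, with the structures kept fixed. Level after level on the same structures (the saddle point and the minima on both sides, from B3LYP-D3(BJ)/def2-SVP), the barrier in electronic energy above the separated molecules in the gas phase reads 11.8 kcal/mol at B3LYP-D3(BJ)/def2-SVP, 10.1 kcal/mol at B3LYP-D3(BJ)/6-31G(d), 12.0 kcal/mol at PBE0-D3(BJ)/def2-SVP, 15.5 kcal/mol at PBE0-D3(BJ)/def2-TZVP and 18.8 kcal/mol at ωB97M-V/def2-TZVP. Note each step against the geometry's own level. Set against B3LYP-D3(BJ)/def2-SVP, B3LYP-D3(BJ)/6-31G(d)//B3LYP-D3(BJ)/def2-SVP lowers the barrier, counted from the separated molecules, by 1.7 kcal/mol; both barriers are in electronic energy in the gas phase. The functional changes next. Set against B3LYP-D3(BJ)/def2-SVP, PBE0-D3(BJ)/def2-SVP//B3LYP-D3(BJ)/def2-SVP moves the barrier, counted from the separated molecules, by 0.2 kcal/mol: the two values count as about the same; both barriers are in electronic energy in the gas phase. The basis changes after that. Set against B3LYP-D3(BJ)/def2-SVP, PBE0-D3(BJ)/def2-TZVP//B3LYP-D3(BJ)/def2-SVP raises the barrier, counted from the separated molecules, by 3.7 kcal/mol; both barriers are in electronic energy in the gas phase.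

Continuum solvent comes last, two models for each of two solvents. The barrier, counted from the separated molecules, rises by 2.8 kcal/mol on the way from the gas phase into a conductor-like polarizable continuum model of acetonitrile, at B3LYP-D3(BJ)/def2-SVP, in electronic energy; the barrier, counted from the separated molecules, rises by 1.6 kcal/mol on the way from the gas phase into the SMD (solvation model based on density) continuum model of acetonitrile, at B3LYP-D3(BJ)/def2-SVP, in electronic energy. Then the second solvent, treated the same two ways. The barrier, counted from the separated molecules, rises by 1.6 kcal/mol on the way from the gas phase into a conductor-like polarizable continuum model of toluene, at B3LYP-D3(BJ)/def2-SVP, in electronic energy; the barrier, counted from the separated molecules, moves by 0.2 kcal/mol on the way from the gas phase into the SMD (solvation model based on density) continuum model of toluene, at B3LYP-D3(BJ)/def2-SVP, in electronic energy: the two values count as about the same.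

Finally, where the step leads. The path ends at a reaction energy that comes to -64.3 kcal/mol in electronic energy between the minima at the two ends of the path at ωB97M-V/def2-TZVP//B3LYP-D3(BJ)/def2-SVP in the gas phase. The geometry's level shows a reaction energy that comes to -63.8 kcal/mol in electronic energy between the minima at the two ends of the path at B3LYP-D3(BJ)/def2-SVP in the gas phase. The relaxed molecules give a reaction energy that comes to -68.2 kcal/mol in electronic energy between the separate, relaxed molecules of the two sides at ωB97M-V/def2-TZVP//B3LYP-D3(BJ)/def2-SVP in the gas phase. The blind forecast of -63.0 kcal/mol for the reaction energy in electronic energy between the separate, relaxed molecules of the two sides at ωB97M-V/def2-TZVP//B3LYP-D3(BJ)/def2-SVP in the gas phase lies 5.2 kcal/mol over the calculated value.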